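`COC(=O)C[C:6]#[N+:1][N-:2]/[CH:4]=[CH:5]/C`

Let us start with what has to be made and what has to be broken. One bond has to be made, C6-C5, and the drawing breaks none outright: `COC(=O)C[C:6]#[N+:1][N-:2]/[CH:4]=[CH:5]/C>>COC(=O)C[C:6]1=[N:1][N:2]=[CH:4][C@@H:5]1C`. Going from left to right, the reactant is an open chain. C6 carries a methylene group that leads on to the methyl ester, and C6 is tied to N1 by a triple bond. N1 carries the formal positive charge, N2 carries the formal negative charge, and N2 is joined to C4, one end of the double bond C4-C5. C5 carries a methyl group. So C6 and C5 are the two ends of the chain, and joining them closes a ring. The rest of the bookkeeping is ours to do at the board. C4-C5 drops to a single bond. N2-C4 rises to a double bond. C6-N1 is drawn triple on the left and double on the right, and N2-N1 is drawn single on both sides. Both formal charges are gone on the right. The drawn product is a five-membered ring with two nitrogen atoms side by side. Its ring carbon bearing the methyl group is a stereocentre as drawn, and the ester side chain stands on the neighbouring ring carbon.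

As drawn, from left to right, this step is a 1,5-electrocyclisation of an N-vinyl nitrile imine.

Now we want to follow this along the path, and we need our terms on the board. The setting, unless another is named: electronic energy, B3LYP-D3(BJ)/def2-SVP, the gas phase, with a barrier measured from the minimum at the reactant end of the path. By bond order is meant the Wiberg bond order in the IAO basis, by charge the IAO charge. The path has a single stage.

We keep our eyes on C6-C5: at 24% of the stretch of the path in which the bonds change, the electronic energy at B3LYP-D3(BJ)/def2-SVP in the gas phase is 16.5 kcal/mol above the minimum at the reactant end of the path, with C6-C5 at 2.48 Å (bond order 0.27). Where does the transition state lie? The transition state comes at 29% of the stretch of the path in which the bonds change. How far has the bond change come there? Judged by how far the bond change has come at the transition state, 24% (under 40% early, over 60% late), the transition state is early; the per cent of the stretch says where it lies on the way, which is another measure. And how high is the barrier? The climb comes out as a barrier of 16.7 kcal/mol at B3LYP-D3(BJ)/def2-SVP in the gas phase, in electronic energy, above the minimum at the reactant end of the path. Beside it stands a barrier of 12.9 kcal/mol at ωB97M-V/def2-TZVP//B3LYP-D3(BJ)/def2-SVP in the gas phase, in electronic energy, above the minimum at the reactant end of the path.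

On the other side of the saddle point we come back to C6-C5: at 76% of the stretch of the path in which the bonds change, the electronic energy at B3LYP-D3(BJ)/def2-SVP in the gas phase is 1.0 kcal/mol below the minimum at the reactant end of the path, with C6-C5 at 1.88 Å (bond order 0.81). At 76% of that stretch the path is not yet at its end: the energy there lies 37.8 kcal/mol above the minimum at the product end of the path. The step as a whole has a reaction energy of -38.8 kcal/mol at B3LYP-D3(BJ)/def2-SVP in the gas phase, in electronic energy, between the minima at the two ends of the path. This step's reaction energy is better taken from ωB97M-V/def2-TZVP, which on the same geometries gives -51.5 kcal/mol.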